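`N#C[C@H:4]1[CH2:6][C:7](C(F)(F)F)=[N:3]1>>N#C/[CH:4]=[N:3]\[C:7](C(F)(F)F)=[CH2:6]`

`CO[C@@H:4]1[CH2:6][C:7](C(F)(F)F)=[N:3]1>>CO/[CH:4]=[N:3]\[C:7](C(F)(F)F)=[CH2:6]`

As drawn, from left to right, either reaction is a four-electron ring opening of a 1-azetine.

The single change between the two structures is the group on C4: a cyano group in the cyano member, a methoxy group in the methoxy member. Each reactant is a ring of four atoms, three carbons and one nitrogen, that holds one carbon-nitrogen double bond. Going round the ring, N3 is double-bonded to C7; C7 carries a trifluoromethyl group and is joined to the methylene carbon C6; C6 is joined to C4; and C4, which carries a hydrogen and the changed group, is joined to N3. In both reactions C6-C4 breaks, and no new bond forms between atoms that were apart. C6-C7 rises to a double bond, N3-C4 rises to a double bond, and C7-N3 drops to a single bond. The changed group stands directly on C4, one end of the bond that breaks. Each product is an open chain in which C4 is double-bonded to N3, N3 is single-bonded to C7, and C7 is double-bonded to the methylene end C6. C4 keeps its hydrogen and the changed group, and C7 keeps its trifluoromethyl group.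

The two barriers have the same kind of zero: the reactant at its lowest located minimum; the geometries come from the gas phase for both media; at 1.0 kcal/mol or less a gap counts as too close to call; electronic energy and the level B3LYP-D3(BJ)/def2-SVP apply to every barrier here.

The barriers in the gas phase are 35.6 kcal/mol for the cyano member and 33.8 kcal/mol for the methoxy member; the gap is 1.8 kcal/mol, and the lower barrier is the methoxy member's.

In a conductor-like polarizable continuum model of acetonitrile one finds a barrier of 36.1 kcal/mol for the cyano member and of 34.0 kcal/mol for the methoxy member; the gap is 2.1 kcal/mol, and the lower barrier is the methoxy member's.

With the change of medium the cyano member's barrier moves by +0.5 kcal/mol and the methoxy member's by +0.2 kcal/mol; the gap, the methoxy member's barrier less the cyano member's, goes from -1.8 kcal/mol to -2.1 kcal/mol: a move of 0.3 kcal/mol.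

Over 399 counted pairs, made of 336 reactions of this class, barriers move by 0.4 kcal/mol in the median, gaps by 0.4 kcal/mol, each taken without its sign; in eight of ten pairs the gap moves by 0.9 kcal/mol at most; among the 266 pairs with a called gap in the gas phase the order is the same in the conductor-like model of acetonitrile for 248, the other way round for none and too close to call for 18; the count takes in this pair too.

Where a further pair of the class comes in, carry the gap over from the gas phase to the conductor-like model of acetonitrile unchanged and allow 0.9 kcal/mol, which covers eight cases of ten; the barriers themselves move no further in this class: 0.4 kcal/mol in the median against 0.4 kcal/mol; how true the continuum model is lies outside these numbers.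

Worked on this pair: a move of 0.3 kcal/mol, within the allowance of 0.9 kcal/mol; the pair's order holds: the methoxy member has the lower barrier in the gas phase and in the conductor-like model of acetonitrile.

How often such an estimate holds was counted on some computed cases of the class; for further cases it may hold less often.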